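Both partners carry a cyano group, and the reaction as drawn is `C/[N+:7]([CH2-:8])=[CH:5]\C#N.N#CC[CH:4]=[CH2:6]>>C[N:7]1[CH2:8][CH2:6][C@@H:4](CC#N)[C@H:5]1C#N`. Take the left-hand partner, the azomethine ylide, atom by atom. N7 bears the positive formal charge and a methyl group. One of its neighbours, C8, is a methylene end with the negative formal charge and no substituent. The other neighbour, C5, is tied to N7 by a double bond and holds one hydrogen and a cyano group. So the reacting stretch of this partner runs C8, N7, C5, with the methyl group on the middle atom and the cyano group directly on one terminus.

The right-hand partner is a terminal alkene. C6 is its methylene end, with two hydrogens and nothing else on it. C4 is the inner alkene carbon, and it holds a cyanomethyl group, so the cyano group of this partner sits one carbon away from the alkene and is attached to neither C4 nor C6.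

Which end meets which? The product as drawn settles that: C5 is bonded to C4, and C8 is bonded to C6. The two carbons with substituents become neighbours, and so do the two methylene carbons. Read as changes, C5-C4 forms, C8-C6 forms, and C4-C6 and C5-N7 each drop to a single bond. The product is a five-membered ring of N7, C8, C6, C4 and C5, with the methyl group still on nitrogen. It is a pyrrolidine carrying a cyano group on C5 and a cyanomethyl group on C4, and both of those adjacent ring carbons are stereocentres. The computed saddle point for this step has the endo shape.

No structure was relaxed in a solvent: each number there rests on single points at the gas-phase geometries and is set against the gas phase; energies are electronic, at B3LYP-D3(BJ)/def2-SVP, the barrier counted from the complex of the two partners; 0.5 kcal/mol or less counts as about the same. The calculation finds a barrier of 5.7 kcal/mol in the gas phase for this cycloaddition. In acetonitrile the conductor-like model raises the barrier by 0.9 kcal/mol and SMD raises it by 0.9 kcal/mol. In toluene the conductor-like model raises the barrier by 0.5 kcal/mol and SMD raises it by 0.5 kcal/mol: both count as about the same as in the gas phase. In the conductor-like model the barrier comes out about the same in acetonitrile and in toluene: 0.4 kcal/mol apart. By charge is meant the IAO charge. The labelled atoms are C4 and C6 of the alkene and C5, N7 and C8 of the ylide: C5-C4 and C8-C6 form, and C4-C6 and C5-N7 each drop to a single bond. At the transition state the labelled atoms bear 0.15 e less charge, signs aside, than at the reactant end of the path. Of every 100 steps computed alike whose labelled atoms bear over 0.10 e less charge, signs aside, at the transition state, acetonitrile in the conductor-like model lowers the barrier in 31, leaves it about the same in 36 and raises it in 33: this step is one of the 33 with the higher barrier; in SMD acetonitrile raises this step's barrier.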